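What stands on the reacting atoms as drawn? In `C[CH:5]=[O:8].N/[N:7]=[CH:1]\N>>C[CH:5]1[O:8][CH:1](N)[N:7]1N`, the carbonyl carbon C5 of acetaldehyde carries a methyl group and a hydrogen, and the carbonyl oxygen O8 carries no further group. In the partner molecule, a double bond joins C1 and N7. C1 carries an amino group and a hydrogen, and N7 carries an amino group through a nitrogen-nitrogen single bond.

Sorted by what happens to the bonds, this step stands with steps that start from two molecules, from a public data set, recomputed alike, in which likewise a carbon-nitrogen bond forms, a carbon-oxygen bond forms, a carbon-nitrogen double bond becomes a single bond and a carbon-oxygen double bond becomes a single bond. For the class it counts which bonds change and which of them share an atom, nothing else in the molecules; no member has more than 9 non-hydrogen atoms.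

Which bonds change, and between which atoms? C5-N7 forms, joining the carbonyl carbon to the doubly bonded nitrogen of the partner. O8-C1 forms, joining the carbonyl oxygen to the carbon that carries the amino group. C5-O8 drops to a single bond, and C1-N7 drops to a single bond.

What shape do the reacting atoms take at the saddle point? There C5, O8, C1 and N7 form a ring of four atoms.

What does the product hold that neither molecule held? It holds a saturated four-membered ring of two carbons, one oxygen and one nitrogen, with the oxygen and the nitrogen across from each other. C5 now bears bonds to both ring heteroatoms, and so does C1.

Gas phase, electronic energies, barriers from the separated molecules; the geometries come from B3LYP-D3(BJ)/def2-SVP. At B3LYP/def2-SVP this step's barrier is 29.7 kcal/mol, at B3LYP-D3(BJ)/def2-SVP 24.6 kcal/mol: a move by -5.1 kcal/mol. Of its class 88 steps are computed alike: for them that move has a median of -4.7 kcal/mol, and eight of ten lie between -5.9 kcal/mol and -3.9 kcal/mol: this step lies inside that span. For a next step computed alike expect the barrier at B3LYP-D3(BJ)/def2-SVP within 1.2 kcal/mol of its barrier at B3LYP/def2-SVP plus the class's median: eight of ten or more of the counted steps lay inside. Left as it stands, this step's 29.7 kcal/mol at B3LYP/def2-SVP lies 5.1 kcal/mol from its barrier at B3LYP-D3(BJ)/def2-SVP; the class's median added gives a sum of 25.0 kcal/mol, 0.4 kcal/mol away: within the allowance. This step is itself among the 88 steps counted.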